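`CC[C@@:4](COC(C)=O)([C:8](=[O:6])[O-:9])[N+:5](=O)[O-]`

C4 is a quaternary carbon: it bears an ethyl group, an acetoxymethyl group, a nitro group through N5 and a carboxylate group through C8. The formal negative charge of the carboxylate sits on O9, while O6 is the doubly bonded oxygen of that group. N5 carries a formal positive charge, with one doubly bonded and one singly bonded oxygen. The reaction as drawn is `CC[C@@:4](COC(C)=O)([C:8](=[O:6])[O-:9])[N+:5](=O)[O-]>>CC[C:4](COC(C)=O)=[N+:5]([O-])[O-].[C:8](=[O:6])=[O:9]`. As drawn, from left to right, this step is a loss of carbon dioxide from a nitroacetate anion. To the right of the arrow stand two species: `CC[C:4](COC(C)=O)=[N+:5]([O-])[O-]`, in which C4 is doubly bonded to N5 and N5 bears two singly bonded oxygens, and `[O:6]=[C:8]=[O:9]`. One bond breaks, C8-C4, and no bond forms. The C4-N5 bond rises to a double bond, and O9-C8 rises to a double bond. Carbon dioxide leaves as a neutral molecule, and the negative charge stays with the fragment that holds C4 and N5.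

From these structures one would expect the nitro group on C4 to take up the electron pair left by the departing carbon dioxide. The forecaster judged that a carbon with one strong acceptor should need a barrier above that of a doubly activated carbon and beneath that of a simple alkanoate. The forecaster thought that the quaternary C4 and the entropy of fragmentation should lower the free-energy barrier somewhat. The forecaster expected the transition state to arrive once C8-C4 had stretched, and it expected the carboxylate group to be bending toward linearity by then.

What does the saddle point look like? The calculation locates it with a single imaginary frequency of 322i cm-1. The optimised reactant has C8-C4 measuring 1.60 Å at the reactant end of the path, and the saddle point has C8-C4 measuring 2.28 Å at the transition state. The forecast of 2.10 Å for C8-C4 was 0.18 Å too short. Next comes the question of how far each bond has changed. By bond order is meant the Wiberg bond order in the IAO basis, by charge the IAO charge, at B3LYP-D3(BJ)/ma-def2-SVP (with p functions on hydrogen). C8-C4 has made 72% of its change in bond order at the transition state, with a C8-C4 bond order of 0.24. In the departing unit the saddle point shows an O9-C8 bond order of 1.79 and a C8-O6 bond order of 1.79, and on the nitrogen side it shows a C4-N5 bond order of 1.21. This is a late transition state, and the path has a single stage.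

How high does the path climb, and where does it end? The setting, unless another is named: free energy (harmonic, 1 atm), PBE0-D3(BJ)/def2-TZVP//B3LYP-D3(BJ)/ma-def2-SVP (with p functions on hydrogen), a conductor-like polarizable continuum model of water, with a barrier measured from the minimum at the reactant end of the path; the geometries were optimised in that medium too. The climb comes out as a barrier of 10.7 kcal/mol in free energy (harmonic, 1 atm) above the minimum at the reactant end of the path at PBE0-D3(BJ)/def2-TZVP//B3LYP-D3(BJ)/ma-def2-SVP (with p functions on hydrogen) in a conductor-like polarizable continuum model of water. The blind forecast of 23.0 kcal/mol for the barrier in free energy (harmonic, 1 atm) above the minimum at the reactant end of the path at PBE0-D3(BJ)/def2-TZVP//B3LYP-D3(BJ)/ma-def2-SVP (with p functions on hydrogen) in a conductor-like polarizable continuum model of water was 12.3 kcal/mol too high. Across functionals, keeping the structures of the saddle point and of the minima on both sides as B3LYP-D3(BJ)/ma-def2-SVP (with p functions on hydrogen) gave them, the barrier in free energy (harmonic, 1 atm) above the minimum at the reactant end of the path in a conductor-like polarizable continuum model of water is 9.7 kcal/mol at B3LYP-D3(BJ)/ma-def2-SVP (with p functions on hydrogen), 7.4 kcal/mol at B3LYP-D3(BJ)/def2-TZVP, 12.6 kcal/mol at M06-2X/def2-TZVP, 13.9 kcal/mol at ωB97M-V/def2-TZVP and 10.7 kcal/mol at PBE0-D3(BJ)/def2-TZVP. The step closes with a reaction energy of 3.6 kcal/mol in free energy (harmonic, 1 atm) between the minima at the two ends of the path at PBE0-D3(BJ)/def2-TZVP//B3LYP-D3(BJ)/ma-def2-SVP (with p functions on hydrogen) in a conductor-like polarizable continuum model of water.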